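Look at the drawing that set off the forecaster's first thought: `COC(=O)[N:1]=[N+:2]=[N-:3].COC(=O)OC[C:4]#[CH:8]>>COC(=O)OC[c:4]1[n:1](C(=O)OC)[n:2][n:3][cH:8]1`. The forecaster thought that N1-C4 and N3-C8 would form at a single transition state. The step drawn here, read from left to right, is a 1,3-dipolar cycloaddition of an azide to an alkyne. Partner A is `COC(=O)[N:1]=[N+:2]=[N-:3]`, which bears N1, N2 and N3, and partner B is `[CH:8]#[C:4]COC(=O)OC`, which bears C4 and C8.

Now read the drawing with me. Partner A carries the ester group on N1, and N3 is the end nitrogen of its chain of three. Partner B has a triple bond between C4 and C8. C4 carries the methylene with the rest of the chain, and C8 is the terminal carbon with its hydrogen. New bonds form from N1 to C4 and from N3 to C8. The product holds a five-membered ring.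

What can you reason from that alone? Take the height of the barrier. The forecaster reasoned that the ester group would draw electron density out of the azide and make it a better acceptor toward the alkyne. That should bring the barrier down.

And the two new bonds? The forecaster expected N1-C4 to be the longer of the pair at the transition state because the ester nitrogen meets the substituted carbon. The forecaster expected N3-C8 to be the shorter because the end nitrogen reaches the small terminal carbon.

Where on the path should the saddle point sit? The forecaster argued that a large reorganization of orbitals in a single transition state would place it midway, and it judged the position central.

Now let us turn to the calculation, and you need its ground rules straight away: unless the sentence names something else, read every energy as free energy (harmonic, 1 atm) at ωB97M-V/def2-TZVP on geometries from B3LYP-D3(BJ)/def2-SVP in the gas phase and every barrier as measured from the complex of the two partners.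

What goes into the climb? Take the two partners, bend each into its transition-state shape, and then let them interact. The electronic distortion energy of partner B at B3LYP-D3(BJ)/def2-SVP in the gas phase, 9.4 kcal/mol, is smaller than that of partner A, 22.7 kcal/mol. Once bent, the partners meet with an electronic interaction energy of -20.0 kcal/mol between the two distorted partners at the transition state at B3LYP-D3(BJ)/def2-SVP in the gas phase. How high is the climb? With the saddle point and the minima on both sides kept as optimised at B3LYP-D3(BJ)/def2-SVP, the barrier in free energy (harmonic, 1 atm) above the complex of the two partners in the gas phase comes to 23.8 kcal/mol at B3LYP-D3(BJ)/def2-SVP, 23.5 kcal/mol at B3LYP/6-31G(d), 26.0 kcal/mol at B3LYP-D3(BJ)/def2-TZVP, 29.4 kcal/mol at M06-2X/6-311+G(d,p) and 28.3 kcal/mol at ωB97M-V/def2-TZVP. The blind forecast of 24.0 kcal/mol for the barrier in free energy (harmonic, 1 atm) above the complex of the two partners at ωB97M-V/def2-TZVP//B3LYP-D3(BJ)/def2-SVP in the gas phase turned out 4.3 kcal/mol too low. On the far side of the saddle point lies a reaction energy of -55.0 kcal/mol between the minima at the two ends of the path, in free energy (harmonic, 1 atm) at ωB97M-V/def2-TZVP//B3LYP-D3(BJ)/def2-SVP in the gas phase.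

Let us go back to the saddle point and look at its geometry. It is a true saddle point, with a single imaginary frequency of 442i cm-1. Its structure has an N1-C4 distance of 2.20 Å at the transition state. The forecast of 2.28 Å for N1-C4 turned out 0.08 Å too long, which counts as a hit. Now the second new bond: the same structure has an N3-C8 distance of 2.12 Å. As to this distance, The forecast of 2.14 Å for N3-C8 turned out 0.02 Å too long, which counts as a hit. For comparison, the finished ring has an N1-C4 distance of 1.37 Å at the product end of the path and an N3-C8 distance of 1.37 Å.

What does the motion over the saddle point look like? Of the stretching of the two forming bonds in the imaginary mode, N1-C4 makes up 39%. Of the stretching of the two forming bonds in the imaginary mode, N3-C8 makes up 61%.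

How far have the bonds come by this point? You need one definition for that question: the charges are IAO charges and the bond orders are of Wiberg's kind, in the IAO basis, at B3LYP-D3(BJ)/def2-SVP. The new pair stands with N1-C4 with a bond order of 0.26 at the transition state and N3-C8 with a bond order of 0.34. The two old bonds of the partners stand with N2-N3 with a bond order of 2.17 and C4-C8 with a bond order of 2.52. Progress is the clearer measure here. N1-C4 has made 22% of its change in bond order. N3-C8 has made 25% of its change in bond order. On average the two forming bonds stand at 24% of their change in bond order. So what about the position of the saddle point on the path? The blind forecast that the transition state would be central does not hold: the saddle point is early.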